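In the drawing `C[C:2]#[N+:4][C-:1](c1cccnc1)[CH:6]=[CH2:7]>>C[C:2]1=[N:4][C:1](c2cccnc2)=[CH:6][CH2:7]1`, C1 bears a pyridine ring, joined through the ring carbon meta to the ring nitrogen, as well as the vinyl group of C6 and C7, while C2 bears a methyl group.

As drawn, from left to right, this step is a 1,5-electrocyclisation of a C-vinyl nitrile ylide.

The reactant `[CH2:7]=[CH:6][C-:1]([N+:4]#[C:2]C)c1cccnc1` carries two opposite formal charges, the positive one on N4 and the negative one on C1, and a triple bond joins C2 to N4. Its reacting atoms make up an open chain of five, running from C2 through N4, C1 and C6 to the methylene end C7. The product `C[C:2]1=[N:4][C:1](c2cccnc2)=[CH:6][CH2:7]1` carries no formal charge and contains a second ring beside the pyridine, a five-membered ring of one nitrogen and four carbons. C2-C7 is the one new bond, and it closes that ring; no bond breaks. C2-N4 drops to a double bond, C1-C6 rises to a double bond, and C6-C7 drops to a single bond. At the new bond, C7 brings two hydrogens and C2 brings the methyl group, and the bond joins a methylene carbon to a carbon with no hydrogen on it. In the product, C7 is the one atom of the new ring that stands in no double bond.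

Each reaction energy is the difference between the reactant and the product, each at its lowest located minimum: what the product side has, less what the reactant side has; the class is one in which one molecule becomes another; geometries, harmonic frequencies and energies are all computed at B3LYP-D3(BJ)/def2-SVP in the gas phase. This step has an electronic reaction energy of -43.3 kcal/mol; with zero-point energy it stands at -41.4 kcal/mol: a correction of +1.9 kcal/mol. Every vibration keeps some energy even at absolute zero, its zero-point energy; no molecule is gained or lost here, so the correction reflects stiffer or softer vibrations, not more or fewer of them. Leaving the class aside and counting all 14,077 computed steps in which one molecule becomes another, none larger than 26 non-hydrogen atoms, the correction has a median of 0.0 kcal/mol, and four in five lie between -0.9 kcal/mol and +1.8 kcal/mol; so a step of no known class is estimated by its electronic reaction energy unchanged, with 1.8 kcal/mol as the margin. Counting this class alone, 99 steps give a median correction of +1.9 kcal/mol, four in five between +1.6 kcal/mol and +2.1 kcal/mol; this step lies inside that range. The finer rule puts the reaction energy with zero-point energy of a further step of the class at its electronic reaction energy plus 1.9 kcal/mol, margin 0.3 kcal/mol (how far that range reaches from its median); what the margin covers is the correction's spread, not the error of a reaction energy. Worked on this step, the rule by the count of molecules keeps -43.3 kcal/mol; computed: -41.4 kcal/mol; 1.9 kcal/mol apart, outside the count's margin of 1.8 kcal/mol. The class's rule on this step: -43.3 kcal/mol plus 1.9 kcal/mol gives -41.4 kcal/mol, which is the computed value to the tenth; on this step the class's rule is the closer of the two. With the geometries unchanged, a better level, ωB97M-V/def2-TZVP, gives this step an electronic reaction energy of -52.7 kcal/mol.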